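Bonds to make, reading off `[N-:4]=[N+:2]=[O:5].C[C:7]#[C:9]C1CCCC1>>C[c:7]1[n:4][n:2][o:5][c:9]1C1CCCC1`: O5-C9 and N4-C7. The drawing marks no bond to break outright.

As drawn, from left to right, this step is a 1,3-dipolar cycloaddition of nitrous oxide to an alkyne.

Nitrous oxide is drawn as a three-atom chain, with N4 double-bonded to N2 and N2 double-bonded to O5. The negative formal charge stands on N4 and the positive one on N2, while O5 carries none. The alkyne has its triple bond between C7 and C9. C7 bears a methyl group, and C9 bears a cyclopentyl group, attached through a ring carbon. The two ends of the chain are the atoms that react: O5 bonds to C9 and N4 bonds to C7. In the product, the methyl-bearing carbon therefore stands next to N4 and the cyclopentyl-bearing carbon next to O5. The product ring runs C7, N4, N2, O5, C9 and back to C7. The drawn triple bond C9-C7 and the drawn double bonds O5-N2 and N2-N4 become ring bonds there, and the formal charges on N4 and N2 are gone.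

A solvent model enters by single points alone, on the geometries optimised in the gas phase; every barrier is taken from the separated molecules; all barriers rest on electronic energies from B3LYP-D3(BJ)/def2-SVP. The barrier of this step is 22.7 kcal/mol in the gas phase, 23.6 kcal/mol in a conductor-like polarizable continuum model of toluene, and the shift is +0.9 kcal/mol. Among the steps counted for the class, 99 in all, the median of the shifts is +1.0 kcal/mol, and +0.8 kcal/mol to +1.3 kcal/mol is the span of eight in ten; this step is one of the counted; it lies within that span. When a further step of the class is taken up, the barrier in the conductor-like model of toluene is estimated as the one in the gas phase plus 1.0 kcal/mol, plus or minus 0.3 kcal/mol, the farthest that the span runs from its median; such a margin leaves the continuum model's own error aside. Taking this step as the case, 22.7 kcal/mol plus 1.0 kcal/mol is 23.7 kcal/mol; computed in the conductor-like model of toluene, the barrier is 23.6 kcal/mol, a distance of 0.1 kcal/mol, inside the margin; with nothing added the gap would be 0.9 kcal/mol.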